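The problem as it is set: two molecules, `C=[N:4][CH:9]=C` and `[H]/N=[CH:7]/[NH:1]N`, exchange partners according to `C=[N:4][CH:9]=C.[H]/N=[CH:7]/[NH:1]N>>[H]/N=[CH:7]\[N:4]=C.C=[CH:9][NH:1]N`. How high is the barrier, and how long are the four changing bonds at the transition state? On the convention: the level is B3LYP-D3/TZVP in the gas phase and the energies are given in electronic energy, unless something else is named; a barrier is counted from the separate reactants, each as the data set optimised it on its own. The RGD1 data set reports no path followed from this saddle point at a DFT level; it assigned the saddle point to this reaction with a trained classifier; the energies, at B3LYP-D3/TZVP, are the set's own, and the bond orders and charges are ours, at B3LYP-D3(BJ)/def2-SVP on the set's geometries.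

What has to be known before anything else is which bonds change. In the reactants N4 is bonded to C9, the inner carbon of a vinyl group, and N1 is bonded to C7, the carbon that also carries the imine nitrogen. In the products the partners are swapped. N1-C9 forms and C7-N4 forms, while C9-N4 breaks and N1-C7 breaks. The double bonds drawn at C7 and at C9 stand on both sides of the arrow, and two molecules stand on each side.

What kind of transition state does that allow? The four reacting atoms N1, C9, N4 and C7 form a ring of four atoms, so every changing bond is an edge of that ring.

How high might such a saddle point lie? The forecaster reasoned that a swap of two single bonds around a four-membered ring is orbitally unfavourable for main-group atoms, so the barrier should be high. It thought that the double bond on each migrating carbon would give some relief, because each carbon could share a p orbital between its two partial bonds to nitrogen. The forecaster judged both sides to be about equally conjugated, and it expected a step close to thermoneutral. From that it inferred a nearly symmetric ring, with C7-N4 and N1-C7 expected to be of like length and the forming one guessed marginally the longer.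

Now the energies, one question at a time. For the climb, the calculation gives a barrier in electronic energy at B3LYP-D3/TZVP in the gas phase (above the separate reactants, each as the data set optimised it on its own) that comes to 71.9 kcal/mol. On the barrier: the blind forecast of 58.0 kcal/mol for the barrier in electronic energy at B3LYP-D3/TZVP in the gas phase (above the separate reactants, each as the data set optimised it on its own) came out 13.9 kcal/mol too low. What separates the two sides? The calculation gives a reaction energy of 7.2 kcal/mol in electronic energy at B3LYP-D3/TZVP in the gas phase (between the molecules of the two sides, each as the data set optimised it on its own). At this level the calculation thus puts the step further uphill than the forecaster's guess of close to thermoneutral. For the back reaction it gives a 64.7 kcal/mol reverse barrier in electronic energy at B3LYP-D3/TZVP in the gas phase (above the separate products, each as the data set optimised it on its own).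

Next, what does the ring look like at the saddle point? The geometry has lengths of 1.77 Å for N1-C9 and 1.49 Å for C7-N4 and 1.51 Å for C9-N4 and 1.93 Å for N1-C7 at the transition state. On the forming bond at C7: the forecast of 2.03 Å for C7-N4 came out 0.54 Å too long. On the breaking bond at C7: the forecast of 1.97 Å for N1-C7 came out 0.04 Å too long, which counts as a hit.

A length alone does not say how much bonding there is, so a second measure is needed. On what that measure is: the bond orders are of Wiberg's kind, in the IAO basis and the charges are IAO charges, at B3LYP-D3(BJ)/def2-SVP on the data set's geometries. For the two forming bonds, the bond order of N1-C9 at the transition state, 0.56, is smaller than that of C7-N4, 0.86. For the two breaking bonds, the bond order of N1-C7 at the transition state, 0.42, is smaller than that of C9-N4, 0.86. How do the bonds stand against each other around the ring? At N4, at the transition state, C9-N4 is less advanced than C7-N4. At N1, N1-C7 is further along than N1-C9 at the transition state. Where is the saddle point between the two sides? Over the whole ring, the four forming and breaking bonds have made 54% of their change in bond order on average at the transition state, and this is a central transition state.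

Answer: a barrier of 71.9 kcal/mol in electronic energy at B3LYP-D3/TZVP in the gas phase (above the separate reactants, each as the data set optimised it on its own); N1-C9 at 1.77 Å and C7-N4 at 1.49 Å and C9-N4 at 1.51 Å and N1-C7 at 1.93 Å at the transition state.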